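Begin with what is drawn: `[OH:9]CC[C@H](O)CC(CC/C=C/C)=O.c1c(N(C)C)cc[n+:6]([C:5](=O)C)c1.O=C([O-:2])C(C)C>>O=[C:5]([O:9]CC[C@@H](CC(=O)CC/C=C/C)O)C.[OH:2]C(C(C)C)=O.CN(c1cc[n:6]cc1)C`. On the left stands the substrate, a chain with a ketone, a secondary hydroxyl group and a primary hydroxyl group, O9-H9. Beside it lie the acetyl dimethylaminopyridinium, whose acetyl carbon C5 is bonded to the cationic ring nitrogen N6, and the isobutyrate, with its anionic oxygen O2. On the right the acetyl group is bonded to O9, the former H9 is bonded to O2, and the pyridine is neutral. So O9-C5 and H9-O2 form, while C5-N6 and O9-H9 break. The drawing shows an acyl transfer from an acyl pyridinium ion to an alcohol, with a carboxylate taking the proton.

What must be known before anything can be claimed? How high the barrier is, and what lengths C5-N6 and O9-H9 have at the transition state. The forecaster was given the drawings, the changing bonds, the method and what was asked, and no number. The forecaster reasoned that the acyl pyridinium would be a very strong electrophile and that a bare carboxylate would be a strong base. It expected the partners to lie as a tight ion pair, and it thought that part of the pair's stabilisation would have to be reorganised. The carbonyl should also have to pyramidalise. The forecaster judged the barrier from those costs.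

The forecaster pictured a tetrahedral arrangement developing at C5 in the transition state. It expected C5-N6 to be stretched, since expulsion of the pyridine should mostly follow attack and proton transfer. The forecaster argued that the alcohol would need substantial deprotonation before it could bond effectively, and that the strong base should pull H9 toward O2. O9-H9 should therefore be clearly stretched.

The coordinates and energies were taken from OrbMol v2 (a neural network potential). The potential aims to copy ωB97M-V with def2-TZVPD. A small network taught on like steps at the potential's target DFT level adjusted the electronic energies and left the geometries unchanged. Gas-phase electronic energy is meant, measured from the minimum at the start of the path; in that minimum the molecules form one complex. How high is the barrier? The computation gives an activation barrier of 8.6 kcal/mol. The blind guess of 12.0 kcal/mol for the barrier turned out 3.4 kcal/mol too high. How do the products compare in energy with the reactants? The step carries an energy of reaction of -18.2 kcal/mol from one end of the path to the other, the products staying together as one complex. The barrier is counted from one arrangement and conformer of the partners, and a lower one is not ruled out.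

Then the geometry, where the remaining claims can be tested. The Wiberg bond orders come from GFN2-xTB. What do the two new bonds look like at the transition state? For the link between O9 and C5, the computed structure shows O9-C5 of length 1.90 Å at the transition state, beside a bond order of 0.35 for O9-C5. The ester among the products has an O9-C5 distance of 1.36 Å at the product end of the path. For the link between H9 and O2, the computed structure has an H9-O2 distance of 1.26 Å at the saddle, beside a bond order of 0.36 for H9-O2. The carboxylic acid among the products has H9-O2 measuring 0.98 Å at the path's product end.

What of the bond to the pyridine? The reactants carry a C5-N6 distance of 1.47 Å at the start of the path, and the saddle point has a C5-N6 distance of 1.54 Å at the saddle. The forecast of 1.65 Å for C5-N6 proved 0.11 Å too long. The same structure carries a bond order of 0.80 for C5-N6.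

And the proton's old bond? The saddle point gives it a bond order of 0.46 for O9-H9. The reactants hold an O9-H9 distance of 0.98 Å in the path's first minimum, and the saddle point holds an O9-H9 distance of 1.15 Å in the transition structure. The guess of 1.20 Å for O9-H9 was 0.05 Å too long. Zero-point energy is left out of the electronic energies, while a hydrogen moves in this step. A hydrogen bond that is not drawn joins a hydroxyl hydrogen that stays on its atom to an oxygen (two bonds from O2) at all three points. At the end of this path the pyridine has left the carbon; a shallow tetrahedral adduct on the way is not ruled out at the reference level.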